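`[H]/N=[C:4](/[C:8]#[CH:9])[C:5](C)(O)[OH:2]`

Let us put the bonds on the board. C9-H2 forms. O2-H2 breaks, and C5-C4 breaks as well. That is the list of bonds made and lost; what remains is bookkeeping of multiple bonds.

The starting molecule is `[H]/N=[C:4](/[C:8]#[CH:9])[C:5](C)(O)[OH:2]`. C5 carries a methyl group and two hydroxyl groups, and one of those hydroxyl groups is O2 with H2 on it. C5 is joined to C4, the imine carbon, and C4 in turn holds the alkyne C8 and C9, with C9 at the open end. We end with two molecules, `C[C:5](O)=[O:2]` and `N=[C:4]=[C:8]=[CH2:9]`. In the drawings C5-O2 rises to a double bond, C4-C8 rises to a double bond, and C9-C8 drops to a double bond. Counting round, we go H2, O2, C5, C4, C8, C9 and return to H2, so the reacting atoms form a ring of six atoms at the transition state.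

What do we want to know? Where on the path does the transition state lie? Do the hydrogen transfer and the carbon-carbon cleavage go in one stage or in several? How high is the barrier?

Two conventions, so that we all read the numbers alike: the bond orders are of Wiberg's kind, in the IAO basis. And unless something else is named, an energy here is an electronic energy at B3LYP-D3(BJ)/def2-SVP in the gas phase, and a barrier is counted from the minimum at the reactant end of the path.

Now we walk along the path from the reactant end. At our opening stop we look at three things: how close H2 stands to C9, whether O2 still holds H2, and how long the bond from C5 to C4 is. The calculation finds that 25% into the stretch of the path in which the bonds change, the electronic energy at B3LYP-D3(BJ)/def2-SVP in the gas phase stands at 20.1 kcal/mol above the minimum at the reactant end of the path; C9-H2 is 1.74 Å long (bond order 0.09), O2-H2 is 0.99 Å long (0.76), C5-C4 is 1.79 Å long (0.73).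

Next we ask for the top of the path. On its position, the transition state lies at 55% of the stretch of the path in which the bonds change. Seen through the bonds themselves, judged by how far the bond changes have come, the transition state is central. For the hydrogen that travels between oxygen and carbon, O2-H2 and C9-H2 are about equally far along at the transition state. On the question of stages, along the path the bonds change in one stage.

How high is that top? The path's own energy scale shows a barrier of 33.6 kcal/mol in electronic energy above the minimum at the reactant end of the path at B3LYP-D3(BJ)/def2-SVP in the gas phase. On the same geometries, the second method puts beside it a barrier of 44.0 kcal/mol in electronic energy above the minimum at the reactant end of the path at ωB97M-V/def2-TZVP//B3LYP-D3(BJ)/def2-SVP in the gas phase.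

Then we go over the top and on toward the product end. There we look at the same three distances again, and ask what is left between the two fragments and where H2 now sits. In the computed path, 95% into the stretch of the path in which the bonds change, the electronic energy at B3LYP-D3(BJ)/def2-SVP in the gas phase stands at 7.0 kcal/mol above the minimum at the reactant end of the path; C9-H2 is 1.09 Å long (bond order 0.86), O2-H2 is 1.79 Å long (0.05), C5-C4 is 2.40 Å long (0.06).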